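The cyclopentadiene `CCC1=CC=C[C@@H]1B(C)C` carries a dimethylboryl group on its one saturated ring carbon and an ethyl group on the ring carbon next door. The labelled form `CC[C:8]1=[CH:7][CH:1]=[CH:6][C@@H:9]1[B:5](C)C` names these atoms: boron is B5, the saturated carbon is C9, and the ethyl group stands on C8. C9 has two ring neighbours, C8 with its ethyl group and C6 with a hydrogen. Boron can move to either neighbour, and this gives a fork with two rival paths.

The first is the shift away from the group, `CC[C:8]1=[CH:7][CH:1]=[CH:6][C@@H:9]1[B:5](C)C>>CC[C:8]1=[CH:9][C@@H:6]([B:5](C)C)[CH:1]=[CH:7]1`. Here B5-C6 forms and B5-C9 breaks. C9-C8 rises to a double bond, C1-C7 rises to a double bond, C6-C1 drops to a single bond and C7-C8 drops to a single bond. The product is `CC[C:8]1=[CH:9][C@@H:6]([B:5](C)C)[CH:1]=[CH:7]1`, in which C6 is the saturated carbon and the ethyl group stays on a doubly bonded carbon.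

The second is the shift onto the substituted carbon, `CC[C:8]1=[CH:7][CH:1]=[CH:6][C@@H:9]1[B:5](C)C>>CC[C@@:8]1([B:5](C)C)[CH:7]=[CH:1][CH:6]=[CH:9]1`. Here B5-C8 forms and B5-C9 breaks. C9-C6 rises to a double bond, C7-C1 rises to a double bond, C8-C7 drops to a single bond and C1-C6 drops to a single bond. The product is `CC[C:8]1([B:5](C)C)[CH:7]=[CH:1][CH:6]=[CH:9]1`, in which C8 is saturated and bears both the ethyl group and the boryl group.

The forecaster reasoned that the ethyl group would decide between the two paths. Bringing the boryl group onto C8 should force two substituents onto one small carbon, and a shift toward C6 should meet only a hydrogen. The forecaster argued that the ring carbons of the bridged arrangement would carry some negative charge and that an alkyl group on the receiving carbon would mildly disfavour it. The diene from the shift to C6 should be the more stable one because it would keep the ethyl group on a doubly bonded carbon. The forecaster reasoned that this product ordering would carry over to the barriers. The forecaster expected that the shift forming B5-C6 would have the lower barrier and that the gap would arise mostly from the meeting of the two substituents on C8 and the loss of diene substitution.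

What follows is electronic energy at ωB97M-V/def2-TZVP on geometries from B3LYP-D3(BJ)/def2-SVP in the gas phase wherever nothing else is named, with each barrier counted from the reactant at its lowest located minimum. On the two barriers, the blind forecast that the shift away from the group path would have the lower barrier holds: the barrier in electronic energy above the reactant at its lowest located minimum at ωB97M-V/def2-TZVP//B3LYP-D3(BJ)/def2-SVP in the gas phase on the shift onto the substituted carbon path, 6.6 kcal/mol, is higher than that on the shift away from the group path, 3.1 kcal/mol. The blind forecast of 3.0 kcal/mol for the gap by which the shift away from the group path would lie below the other, both barriers taken in electronic energy above the reactant at its lowest located minimum at ωB97M-V/def2-TZVP//B3LYP-D3(BJ)/def2-SVP in the gas phase, came out 0.5 kcal/mol too small, which counts as a hit.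

The transition states come next, and bond orders are Wiberg bond orders in the IAO basis, at B3LYP-D3(BJ)/def2-SVP. The computed saddle point of the first path shows B5-C6 at 1.77 Å and B5-C9 at 1.78 Å at the transition state of the shift away from the group path. In this structure, B5-C6 stands at 56% of its change in bond order. The optimised saddle point of the second path has B5-C8 at 1.79 Å and B5-C9 at 1.81 Å at the transition state of the shift onto the substituted carbon path. Here, B5-C8 stands at 60% of its change in bond order.

Setting the two saddle points side by side in energy, the barrier in electronic energy above the reactant at its lowest located minimum at ωB97M-V/def2-TZVP//B3LYP-D3(BJ)/def2-SVP in the gas phase of the shift onto the substituted carbon path lies 3.5 kcal/mol above that of the shift away from the group path. In the calculation, the shift away from the group path is favoured over the shift onto the substituted carbon path, of the paths computed.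

What, then, sets the two transition states apart? For the bond that both paths break, the two paths are about the same in the B5-C9 distance and the share of its change in bond order that B5-C9 has made, all at the transition state. As for the place of each saddle point along its path, the transition state is central in both paths. The two products remain to be compared, and the reaction energy in electronic energy between the separate, relaxed molecules of the two sides at ωB97M-V/def2-TZVP//B3LYP-D3(BJ)/def2-SVP in the gas phase on the shift onto the substituted carbon path, 3.6 kcal/mol, is higher than that on the shift away from the group path, 0.1 kcal/mol. One further comparison concerns the method behind the geometries: the barrier in electronic energy above the reactant at its lowest located minimum at B3LYP-D3(BJ)/def2-SVP in the gas phase on the shift away from the group path, 3.6 kcal/mol, is lower than that on the shift onto the substituted carbon path, 7.5 kcal/mol.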